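The bonds to be made and broken can be read from the drawn reaction `N#C[C:2]([CH:6]=[CH2:8])=[CH2:4].COC[CH:7]=[S:9]>>COC[C@H:7]1[CH2:8][CH:6]=[C:2](C#N)[CH2:4][S:9]1`. As drawn, from left to right, this step is a hetero-Diels-Alder reaction of a diene with a thiocarbonyl compound. The diene `[CH2:8]=[CH:6][C:2](=[CH2:4])C#N` is a chain of four carbons, with the double bonds C2-C4 and C8-C6 joined through C6-C2. The cyano group stands on the inner carbon C2, the inner carbon C6 bears one hydrogen, and C4 and C8 are methylene ends. The thiocarbonyl compound `COC[CH:7]=[S:9]` brings the double bond C7-S9: S9 is terminal, and C7 carries one hydrogen and the methoxymethyl group. Two bonds form: C8-C7 joins one methylene end of the diene to the thiocarbonyl carbon, and C4-S9 joins the other methylene end to sulfur. C7-S9 drops to a single bond, as do C2-C4 and C8-C6, and C6-C2 rises to a double bond. The product `COC[C@H:7]1[CH2:8][CH:6]=[C:2](C#N)[CH2:4][S:9]1` has a new six-membered ring containing one sulfur atom, and C7, now a stereocentre, bears hydrogen, the methoxymethyl group, C8 and S9. Geometries from B3LYP-D3(BJ)/def2-SVP; on them electronic energies in the gas phase, barriers from the separated molecules. The transition state computed for this step is the exo one; the endo one lies lower in energy. This step's barrier reads 8.0 kcal/mol at M06-2X/def2-TZVP and 9.2 kcal/mol at ωB97M-V/def2-TZVP, a move by +1.2 kcal/mol. The class's own record, 148 steps computed alike: a median move of +0.6 kcal/mol, eight of ten from -0.5 kcal/mol to +1.2 kcal/mol: this step lies at the upper edge of that span. The steps scatter around the class's median move, +0.6 kcal/mol, by more than its size, so mind the allowance first; for a next step of this class computed alike, add the class's median to its barrier at M06-2X/def2-TZVP and allow 1.1 kcal/mol either way for the barrier at ωB97M-V/def2-TZVP: it held in eight of ten or more of these steps. Before anything is added, this step's two barriers stand 1.2 kcal/mol apart; once the median is added the distance is 0.6 kcal/mol (the sum: 8.6 kcal/mol): within the allowance. The 148 steps counted do not include this step.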